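Notes on one step, read from the structures. Reactant end, every bond still as drawn on the left: `C[C:2](C)=[S+:6][O-:1].C[C:5]#[C:9]C1CCC1>>C[C:2]1(C)[S:6][O:1][C:5](C)=[C:9]1C1CCC1`. The step drawn here, read from left to right, is a 1,3-dipolar cycloaddition of a sulfine (a thiocarbonyl oxide) to an alkyne.

Take the left side atom by atom. C2 carries two methyl groups and stands double-bonded to S6. S6 bears the formal positive charge, and O1, bonded to S6 alone, bears the formal negative one. In the second molecule C5 and C9 share the triple bond; C5 carries a methyl group, and C9 carries a cyclobutyl group, a ring of four carbons.

The right side is one neutral molecule with a ring of five atoms, running C2, S6, O1, C5, C9 and back to C2. C2 keeps its two methyl groups, C5 its methyl group and C9 its cyclobutyl group. Now count what differs between the two sides. Two bonds form: C2-C9 and O1-C5. C2-S6 drops to a single bond. C9-C5 is drawn triple on the left and double on the right. The formal charges on S6 and O1 are gone on the right.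

Conventions for these notes: barriers are counted from the complex of the two partners; unless something else is named they are given in electronic energy, in the gas phase, at B3LYP-D3(BJ)/def2-SVP. Also, bond orders are Wiberg bond orders in the IAO basis.

Now the pairs of atoms to watch, C2 with C9 and O1 with C5: at 4% of the stretch of the path in which the bonds change the electronic energy at B3LYP-D3(BJ)/def2-SVP in the gas phase is 14.9 kcal/mol above the complex of the two partners, with C2-C9 at 2.65 Å (bond order 0.06), O1-C5 at 2.51 Å (0.06).

Where does the transition state lie? The transition state lies at 38% of the stretch of the path in which the bonds change.

How far have the two forming bonds come at that point? The two forming bonds have made 31% of their change in bond order at the transition state, on average: by that measure (under 40% early, over 60% late) it is early; where it lies on the way, in per cent of the stretch, is another measure.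

And how high does the transition state stand? The calculation gives a barrier in electronic energy above the complex of the two partners at B3LYP-D3(BJ)/def2-SVP in the gas phase that comes to 23.6 kcal/mol. Beside it stands a barrier in electronic energy above the complex of the two partners at ωB97M-V/def2-TZVP//B3LYP-D3(BJ)/def2-SVP in the gas phase that comes to 30.3 kcal/mol. The path has a single stage.

Back to C2-C9 and O1-C5 once more: at 48% of the stretch of the path in which the bonds change the electronic energy at B3LYP-D3(BJ)/def2-SVP in the gas phase is 21.9 kcal/mol above the complex of the two partners, with C2-C9 at 2.13 Å (bond order 0.48), O1-C5 at 2.05 Å (0.41). The point at 48% of that stretch is not the path's end: its energy stands 67.1 kcal/mol above the minimum at the product end of the path. The whole step carries a reaction energy of -45.2 kcal/mol in electronic energy between the minima at the two ends of the path at B3LYP-D3(BJ)/def2-SVP in the gas phase. Oxidised sulfur needs a larger basis than def2-SVP. On the same geometries the more reliable ωB97M-V/def2-TZVP gives this step a reaction energy of -38.6 kcal/mol.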